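Where along its path does the saddle point of this step lie, and where does that place the step among the others of its class?

At the reactant end of the path, before any bond has started to change, there is one molecule, a closed ring with a nitrogen-nitrogen double bond in it, and the reaction as drawn runs `C[Si](C)(C)[C:3]1=[C:1](C)[CH2:5][N:2]=[N:9][CH2:4]1>>C[Si](C)(C)[C:3]([C:1](C)=[CH2:5])=[CH2:4].[N:9]#[N:2]`. As drawn, from left to right, this step is a retro-Diels-Alder loss of dinitrogen from a 3,6-dihydropyridazine to a diene.

The reactant `C[C:1]1=[C:3]([Si](C)(C)C)[CH2:4][N:9]=[N:2][CH2:5]1` is a six-membered ring of four carbon atoms and two nitrogen atoms. Going round it from the carbon that bears silicon, the atoms are C3, C1, C5, N2, N9 and C4, and C4 closes back onto C3. C3 and C1 share the one carbon-carbon double bond of the ring. N2 and N9 share the one nitrogen-nitrogen double bond. C5 and C4 are the two methylene carbons, each with two hydrogens, and each stands between a carbon of the double bond and a nitrogen: C5 between C1 and N2, C4 between C3 and N9.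

C3 bears a trimethylsilyl group, joined through its silicon atom, and C1 bears a methyl group. These are the only substituents on the ring. C4 and C5 carry nothing beyond their hydrogens, and N2 and N9 carry no group at all. The trimethylsilyl group thus stands one atom from C4, and the methyl group one atom from C5.

Two bonds break in this step, C4-N9 and C5-N2, and each is a single bond from a methylene carbon to a nitrogen. No pair of atoms becomes newly bonded: the other changes are changes of order between atoms already joined. C4-C3 rises to a double bond. C1-C5 rises to a double bond. C3-C1 drops to a single bond. N2-N9, drawn double in the ring, is drawn triple in the product `N#N`, which is dinitrogen. The other product is the diene `[CH2:5]=[C:1](C)[C:3](=[CH2:4])[Si](C)(C)C`, a chain of four carbons in the order C4, C3, C1, C5, with a methylene end at C4 and another at C5. It keeps the trimethylsilyl group on C3 and the methyl group on C1. One ring molecule thus gives two open molecules, and the two nitrogen atoms leave bonded to each other.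

A bond's progress is the share made of its change in Wiberg bond order from end to end of the path; the energies, electronic, in the gas phase, at B3LYP-D3(BJ)/def2-SVP, count from the minimum at the reactant end of the path. The step has a barrier of 12.1 kcal/mol and a reaction energy of -30.4 kcal/mol. The saddle point in numbers: C4-N9 1.81 Å (bond order 0.59) and C5-N2 1.88 Å (bond order 0.55). The 274 steps of its class, computed alike, have a median of 38% for how far the two breaking bonds have come at the saddle point, and eight of ten lie between 35% and 41%; here it is 40% on the mean: this step lies at the upper edge of that span, within a point of its end. These steps split at their median reaction energy, -31.5 kcal/mol: the more downhill half has its saddle points at a median of 38%, the other half at 39%: within a point of each other: in this class the two halves do not part; this step is of the less downhill half. Three classes, computed alike and ordered by their median reaction energies, each with that median and, behind it, the median of how far the bonds have come at its saddle points: this step's own class, 274 steps: -31.5 kcal/mol, 38%; 90 steps of the kind a Wolff rearrangement: -23.2 kcal/mol, 40%; 143 steps of the kind a [2+2] cycloreversion of a beta-lactone to a ketene and a carbonyl compound: +25.4 kcal/mol, 62%. In this step's class the bonds have come within 3 points of the class's median in eight of ten or more of the steps: so much to allow for on a next step of the class. At the more reliable ωB97M-V/def2-TZVP the median reaction energy for the Wolff rearrangement would be about -33 kcal/mol in place of -23.2 kcal/mol.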